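A methyl group and an oxazole ring sit next to the reacting carbons in the reaction as drawn: `C[C:1]1=[CH:4][CH:8]=[C:3](c2ncco2)[CH2:6][S:9](=O)(=O)[CH2:5]1>>C[C:1](/[CH:4]=[CH:8]\[C:3](c1ncco1)=[CH2:6])=[CH2:5].O=[S:9]=O`. As drawn, from left to right, this step is a cheletropic loss of sulfur dioxide from a 2,7-dihydrothiepine 1,1-dioxide to a hexa-1,3,5-triene whose middle double bond is cis along the chain.

The reactant is a seven-membered ring of six carbons and one sulfur. The sulfur, S9, is a sulfonyl centre with two oxygens double-bonded to it. Its two ring neighbours, C5 and C6, are methylene carbons, each bearing two hydrogens. C5 is bonded to C1, which carries the methyl group. C6 is bonded to C3, which carries the oxazole ring, joined through the carbon that lies between the oxygen and the nitrogen of that ring. C1-C4 and C3-C8 are the two double bonds of the seven-membered ring, and C4 and C8, each with one hydrogen, are joined by a single bond.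

Two bonds break in this step, C6-S9 and C5-S9, and sulfur dioxide leaves as a molecule of its own. The seven-membered ring is gone, and an open carbon chain runs from C5 to C6. C1-C5 rises to a double bond, C6-C3 rises to a double bond, and C4-C8 rises to a double bond. C4-C1 drops to a single bond, and C3-C8 drops to a single bond. C5 and C6 now each bear a methylene end with no bond to sulfur.

Barriers from the reactant at its lowest located minimum, in electronic energy, in the gas phase, on geometries optimised at B3LYP-D3(BJ)/def2-SVP. Between B3LYP-D3(BJ)/def2-SVP and B3LYP-D3(BJ)/def2-TZVP this step's barrier moves by +5.3 kcal/mol: from 22.3 kcal/mol to 27.6 kcal/mol. In its class, 109 steps computed alike, the same change comes to +4.9 kcal/mol in the median and to between +4.3 kcal/mol and +5.3 kcal/mol in eight of ten: this step lies at the upper edge of that span. Take the barrier at B3LYP-D3(BJ)/def2-SVP of a next step computed alike and add the median of its class; the barrier at B3LYP-D3(BJ)/def2-TZVP should lie within 0.6 kcal/mol of that: the sum lay that near in eight of ten or more of the steps counted. Left as it stands, this step's 22.3 kcal/mol at B3LYP-D3(BJ)/def2-SVP lies 5.3 kcal/mol from its barrier at B3LYP-D3(BJ)/def2-TZVP; once the median is added the distance is 0.4 kcal/mol (the sum: 27.2 kcal/mol): within the allowance. This step belongs to the 109 steps counted. With the geometries unchanged, a better level, ωB97M-V/def2-TZVP, gives this step a barrier of 38.5 kcal/mol.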